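`CC[C:1]#[N+:5][CH2-:3].N#C[C:2]#[C:7]C#N`

Take your pencil and look at one position only: the group on C1. Five groups are tried there: ethyl, 4-nitrophenyl, tert-butyl, 4-methoxyphenyl and phenyl. The rest of the reaction stays the same from member to member, and that leaves you with two questions. How high is the barrier for each group? And which other quantity changes from one member to the next?

Start with what all five share. Here is the ethyl case: `CC[C:1]#[N+:5][CH2-:3].N#C[C:2]#[C:7]C#N>>CC[C:1]1=[N:5][CH2:3][C:7](C#N)=[C:2]1C#N`. One partner, `[CH2-:3][N+:5]#[C:1]CC`, holds a chain of three atoms: C1, N5 and C3. C1 is triple-bonded to N5, N5 carries a formal positive charge, and the methylene end, C3, carries a formal negative charge. The other partner, `N#C[C:2]#[C:7]C#N`, has a triple bond between C2 and C7, with a cyano group on each of those two carbons.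

What has to happen? Two bonds form, C1-C2 and C3-C7. Does anything break as drawn? No bond does. The product `CC[C:1]1=[N:5][CH2:3][C:7](C#N)=[C:2]1C#N` has a five-membered ring, and you can count it yourself: C1, C2, C7, C3, N5. The triple bond C2-C7 of the partner appears as a double bond in that ring, and so does the triple bond C1-N5 of the chain. In the ethyl and tert-butyl members, the reacting atoms form a ring of five atoms at the transition state.

Now, what differs? The varied group hangs on C1, the end of the chain that bonds to C2. C3 stands at the other end, with N5 between them. You can sort the members into two groups by the atom attached to C1. In the ethyl and tert-butyl members, it is a saturated carbon: a methylene carrying a methyl group in the ethyl member, and a carbon carrying three methyl groups in `[CH2-:3][N+:5]#[C:1]C(C)(C)C`. In the phenyl, 4-methoxyphenyl and 4-nitrophenyl members, it is a carbon of a benzene ring, as you see in `[CH2-:3][N+:5]#[C:1]c1ccccc1`, `[CH2-:3][N+:5]#[C:1]c1ccc(OC)cc1` and `[CH2-:3][N+:5]#[C:1]c1ccc([N+](=O)[O-])cc1`. Those three differ at one place, the ring carbon opposite the one bonded to C1, which bears a hydrogen, a methoxy group or a nitro group.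

So how high is the climb? For all the energies from here on, barriers are counted from the complex of the two partners; unless something else is named they are given in electronic energy, in the gas phase, at ωB97M-V/def2-TZVP//B3LYP-D3(BJ)/def2-SVP. Set the ethyl member beside the 4-nitrophenyl member, and the barrier in electronic energy above the complex of the two partners at ωB97M-V/def2-TZVP//B3LYP-D3(BJ)/def2-SVP in the gas phase for the 4-nitrophenyl member, 2.4 kcal/mol, is higher than that for the ethyl member, 0.4 kcal/mol. Now pair the tert-butyl and 4-methoxyphenyl members: the barrier in electronic energy above the complex of the two partners at ωB97M-V/def2-TZVP//B3LYP-D3(BJ)/def2-SVP in the gas phase for the tert-butyl member, 0.5 kcal/mol, and that for the 4-methoxyphenyl member, 1.0 kcal/mol, are about the same. The phenyl member comes out with a 1.4 kcal/mol barrier in electronic energy above the complex of the two partners at ωB97M-V/def2-TZVP//B3LYP-D3(BJ)/def2-SVP in the gas phase for the phenyl member. Over all five you have a range of 2.0 kcal/mol between the lowest and the highest value of the barrier in electronic energy above the complex of the two partners at ωB97M-V/def2-TZVP//B3LYP-D3(BJ)/def2-SVP in the gas phase in the series. Beside it stands a range of 1.9 kcal/mol between the lowest and the highest value of the barrier in electronic energy above the complex of the two partners at B3LYP-D3(BJ)/def2-SVP in the gas phase in the series.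

What else changes from member to member? Go to the far end of the path and ask about one quantity, the reaction energy. Every member makes the same two new bonds and the same ring, and the group on C1 is the one thing that differs. In rising order of the reaction energy in electronic energy between the minima at the two ends of the path at ωB97M-V/def2-TZVP//B3LYP-D3(BJ)/def2-SVP in the gas phase: the ethyl member, -98.6 kcal/mol; the tert-butyl member, -97.2 kcal/mol; the 4-nitrophenyl member, -95.4 kcal/mol, and the phenyl member, -95.4 kcal/mol, and the 4-methoxyphenyl member, -95.1 kcal/mol, about the same.

Now go back to the transition state and ask about distance. How far apart are the carbons of the new bonds there? Take C3-C7, the bond at the methylene end. In rising order of the length of C3-C7 at the transition state: the 4-nitrophenyl member, 2.54 Å, and the phenyl member, 2.55 Å, and the 4-methoxyphenyl member, 2.57 Å, about the same; the tert-butyl member, 2.63 Å; the ethyl member, 2.70 Å.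

And what about C1-C2, the bond at the carbon that carries the varied group? Among the members with a saturated carbon on C1, C3-C7 at the transition state of the ethyl member, 2.70 Å, is longer than C1-C2, 2.47 Å, and C3-C7 at the transition state of the tert-butyl member, 2.63 Å, is longer than C1-C2, 2.51 Å. Among the members with a benzene ring on C1, C1-C2 at the transition state of the phenyl member, 2.51 Å, is shorter than C3-C7, 2.55 Å, and C1-C2 at the transition state of the 4-methoxyphenyl member, 2.52 Å, is shorter than C3-C7, 2.57 Å. The third of them adds one more pair: C1-C2 at the transition state of the 4-nitrophenyl member, 2.48 Å, is shorter than C3-C7, 2.54 Å.

Distance is one measure of a new bond, and bond order is another. Bond orders are Wiberg bond orders in the IAO basis, at B3LYP-D3(BJ)/def2-SVP. Where on the path does the transition state stand? The transition state is early in all five members.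

How far has each new bond come, then, and has one of the two got further than the other? Go through the members one at a time, beginning with the ethyl group. C1-C2 has covered 9% of the way to its product bond order at the transition state of the ethyl member, and C3-C7 has covered 9% of the way to its product bond order. C1-C2 and C3-C7 are about equally far along at the transition state of the ethyl member.

Turn to the tert-butyl group. C1-C2 has covered 10% of the way to its product bond order at the transition state of the tert-butyl member, and C3-C7 has covered 10% of the way to its product bond order. At the transition state of the tert-butyl member, C1-C2 and C3-C7 are about equally far along.

Next come the benzene rings, and you begin with the methoxy group on the ring. C1-C2 has covered 11% of the way to its product bond order at the transition state of the 4-methoxyphenyl member, and C3-C7 has covered 12% of the way to its product bond order. C3-C7 and C1-C2 are about equally far along at the transition state of the 4-methoxyphenyl member.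

Put a hydrogen at that ring carbon and you have the phenyl group. C1-C2 has covered 12% of the way to its product bond order at the transition state of the phenyl member, and C3-C7 has covered 13% of the way to its product bond order. C3-C7 and C1-C2 are about equally far along at the transition state of the phenyl member.

Finish with the nitro group at that ring carbon, the 4-nitrophenyl group. C1-C2 has covered 14% of the way to its product bond order at the transition state of the 4-nitrophenyl member, and C3-C7 has covered 14% of the way to its product bond order. C1-C2 and C3-C7 are about equally far along at the transition state of the 4-nitrophenyl member.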